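Let's begin with what the forecaster had on its desk, and what it lacked. It saw the structures and the list of bonds that change, and it saw no number of the calculation. You start where it started. Take the reactant, `FC(F)(F)[C:7](CCCC/[CH:8]=[CH:1]/[CH:6]=[CH2:9])=[CH2:5]`.

What do you find in it? C7 carries the trifluoromethyl group and is double-bonded to the methylene end C5. A tether of four methylene groups runs from C7 to C8. From C8 the diene continues through C1 and C6 to C9, a bare methylene end. Which bonds must form? Two new bonds form, C9-C5 and C8-C7. C6-C1 rises to a double bond, while C9-C6, C1-C8 and C5-C7 each drop to a single bond. The product, `FC(F)(F)[C@]12CCC=C[C@@H]1CCCC2`, holds two fused six-membered rings.

As drawn, from left to right, this step is an intramolecular Diels-Alder reaction.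

What can be reasoned from the drawing alone? The forecaster reasoned that the trifluoromethyl group would polarise the alkene and make C5 the more electrophilic carbon. It reasoned that C9 should be the most nucleophilic end of the diene. The forecaster expected C9-C5 to be the shorter forming bond at the transition state. The forecaster expected C8-C7 to lag because it would join two substituted carbons under the constraint of the tether.

How high a climb? The forecaster judged the diene to be unactivated and the alkene to be activated only mildly. It reasoned that the tether would help by holding the partners together. It expected the new quaternary carbon and the closing ring to push the barrier up a little. The forecaster pictured the two forming bonds midway through their change, and it concluded that the transition state would be central.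

Now to the calculation. The level is M06-2X/def2-TZVP//B3LYP-D3(BJ)/def2-SVP in the gas phase and the energies are given in electronic energy with zero-point energy, unless something else is named; a barrier is counted from the reactant at its lowest located minimum. For the whole step you get a -32.0 kcal/mol reaction energy in electronic energy with zero-point energy between the separate, relaxed molecules of the two sides at M06-2X/def2-TZVP//B3LYP-D3(BJ)/def2-SVP in the gas phase. And the climb on the way there? The computed answer is a 29.9 kcal/mol barrier in electronic energy with zero-point energy above the reactant at its lowest located minimum at M06-2X/def2-TZVP//B3LYP-D3(BJ)/def2-SVP in the gas phase. The blind forecast of 27.0 kcal/mol for the barrier in electronic energy with zero-point energy above the reactant at its lowest located minimum at M06-2X/def2-TZVP//B3LYP-D3(BJ)/def2-SVP in the gas phase was 2.9 kcal/mol too low.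

Next, take the two new bonds one at a time. In the optimised saddle point you meet C9-C5 measuring 2.18 Å at the transition state. The forecast of 2.15 Å for C9-C5 was 0.03 Å too short, which counts as a hit. The other new bond appears as C8-C7 measuring 2.38 Å. The forecast of 2.45 Å for C8-C7 was 0.07 Å too long, which counts as a hit. For scale, set beside these C9-C5 measuring 1.54 Å at the product end of the path and C8-C7 measuring 1.57 Å.

How far has the bonding itself come? The bond orders are of Wiberg's kind, in the IAO basis and the charges are IAO charges, at B3LYP-D3(BJ)/def2-SVP. The saddle point carries C9-C5 with a bond order of 0.40 at the transition state and C8-C7 with a bond order of 0.28. In the diene you read C9-C6 with a bond order of 1.50, C6-C1 with a bond order of 1.36 and C1-C8 with a bond order of 1.52. The alkene has C5-C7 with a bond order of 1.49. C9-C5 has covered 39% of the way to its product bond order, and C8-C7 has covered 29% of the way to its product bond order. The two forming bonds have made 34% of their change in bond order on average. Along the path the bonds change in one stage.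

What sort of transition state do you have, then? The blind forecast that the transition state would be central does not hold: the saddle point is early.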